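Bonds to make and break, by label, in `C[BH-:1](C)/[O+:4]=[CH:3]/c1ccc(F)cc1>>C[B:1](C)[O:4][CH2:3]c1ccc(F)cc1`: H1-C3 to make, B1-H1 to break. As drawn, from left to right, this step is a hydride shift from boron to carbon in the Lewis adduct of a borane and a carbonyl compound. The reactant is one molecule, built from dimethylborane and para-fluorobenzaldehyde. B1 has four bonds, to two methyl groups, H1 and O4, and it carries the formal minus charge. O4 carries the formal plus charge and is doubly bonded to C3. C3 has one hydrogen of its own and a phenyl ring, whose fluorine stands para to C3. H1 is the only hydrogen on boron. In the product, C3-O4 drops to a single bond, and C3 is a methylene carbon with two hydrogens, the former H1 and the one it had, next to the ring. That makes O4 the oxygen of a para-fluorobenzyl group, with two single bonds, to C3 and B1. B1 has three bonds, with no hydrogen on it. Neither formal charge remains, and the product is a neutral molecule. The geometries are those optimised in the gas phase, and a solvent model enters by single-point energies on them; a barrier is counted from the reactant at its lowest located minimum; every barrier here is an electronic energy at B3LYP-D3(BJ)/def2-SVP. For this step the calculation gives a barrier of 13.0 kcal/mol in the gas phase and of 15.5 kcal/mol in a conductor-like polarizable continuum model of acetonitrile: a change of +2.5 kcal/mol. Among the steps counted for the class, 257 in all, the shift of the barrier has +2.8 kcal/mol as its median and +2.0 kcal/mol to +3.4 kcal/mol as the span of eight in ten; this step is one of the counted; it lies within that span. For a further step that belongs to this class, the barrier in the gas phase plus 2.8 kcal/mol serves as the estimate of the one in the conductor-like model of acetonitrile, the margin being 0.8 kcal/mol, the span's greatest distance from the median; the margin is as wide as the shift scatters in the class and says nothing of a model's accuracy. With this step's own numbers the rule reads 13.0 kcal/mol plus 2.8 kcal/mol, or 15.8 kcal/mol, and the calculation in the conductor-like model of acetonitrile has 15.5 kcal/mol, so that 0.3 kcal/mol lies between the two, inside the margin; without the 2.8 kcal/mol of the rule the gap is 2.5 kcal/mol.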